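Ring first, groups second. The labelled structure is `COC(=O)[C:7]1=[C:3](C)[CH2:9][S@:4](=O)[O:8][CH2:5]1`, a ring of six atoms: C7, C3, C9, S4, O8, C5. C7 carries the methyl ester group, C3 carries a methyl group, and these two carbons share the ring's double bond. C9 is a methylene joining C3 to S4. C5 is a methylene joining C7 to O8. S4 also holds an oxygen outside the ring, doubly bonded, and S4 is a stereocentre as drawn.

Now the change as drawn: `COC(=O)[C:7]1=[C:3](C)[CH2:9][S@:4](=O)[O:8][CH2:5]1>>COC(=O)[C:7]([C:3](C)=[CH2:9])=[CH2:5].O=[S:4]=[O:8]`. Two bonds break, C9-S4 and C5-O8. The ring opens into the diene `[CH2:9]=[C:3](C)[C:7](=[CH2:5])C(=O)OC` and sulfur dioxide, `O=[S:4]=[O:8]`. S4 leaves with both its oxygens, O8 among them. In the same step, as drawn, C9-C3 rises to a double bond, C7-C5 rises to a double bond, C3-C7 drops to a single bond and O8-S4 rises to a double bond. The ester group stays on C7 and the methyl group stays on C3, and C9 and C5 end up as the methylene ends of the diene.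

The bonds are identical on both paths, and the fork lies in the name: one path is exo, the other endo. The exo path is drawn from `COC(=O)[C:7]1=[C:3](C)[CH2:9][S@:4](=O)[O:8][CH2:5]1` and the endo path from `COC(=O)[C:7]1=[C:3](C)[CH2:9][S@@:4](=O)[O:8][CH2:5]1`; the two drawings are mirror images, and either enantiomer can take either path. On both, the reacting atoms form a ring of six atoms at the transition state.

Open questions for myself. How stretched are the two breaking bonds at each transition state? Has one of them come further than the other? How high is each barrier, and what separates the two saddle points?

Exo path: the optimised saddle point has C9-S4 at 2.37 Å and C5-O8 at 1.97 Å at the exo transition state. Endo path: the optimised saddle point has C9-S4 at 2.33 Å and C5-O8 at 1.96 Å at the endo transition state.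

Now the heights. Unless something else is named, barriers are counted from the reactant at its lowest located minimum and given in electronic energy, in the gas phase, at ωB97M-V/def2-TZVP//B3LYP-D3(BJ)/def2-SVP. In the calculation, from the exo path to the endo path the barrier in electronic energy above the reactant at its lowest located minimum at ωB97M-V/def2-TZVP//B3LYP-D3(BJ)/def2-SVP in the gas phase goes down by 3.2 kcal/mol, from 24.1 kcal/mol to 20.9 kcal/mol. For the verdict, the endo path is favoured over the exo path, of the paths computed.

What separates the two saddle points? Begin with the bond to sulfur: C9-S4 at the endo transition state, 2.33 Å, is shorter than that bond at the exo transition state, 2.37 Å.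

Next, progress of the breaking bonds. By bond order is meant the Wiberg bond order in the IAO basis, at B3LYP-D3(BJ)/def2-SVP. On the exo side, the computed answer is this pair: at the exo transition state, C9-S4 and C5-O8 are about equally far along. The other side reads alike in form: C9-S4 and C5-O8 are about equally far along at the endo transition state.

Where does the saddle point stand along the path? Here the transition state is central in both paths. Side by side, the two paths are about the same in the C5-O8 distance, the mean share of their change in bond order that the two breaking bonds have made and the synchronicity, all at the transition state.

Both paths end in the diene and sulfur dioxide. What of the energy of the whole reaction? Computed, the reaction energy in electronic energy between the separate, relaxed molecules of the two sides at ωB97M-V/def2-TZVP//B3LYP-D3(BJ)/def2-SVP in the gas phase on the exo path, 10.6 kcal/mol, and that on the endo path, 9.9 kcal/mol, are about the same. Enantiomers have the same energy, so this small gap can only come from the conformers computed.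

A second pair of barriers to keep beside the first: the barrier in electronic energy above the reactant at its lowest located minimum at B3LYP-D3(BJ)/def2-SVP in the gas phase on the exo path, 18.9 kcal/mol, is higher than that on the endo path, 17.4 kcal/mol.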